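The reactant end of this path holds two molecules, the alkyne `C#Cc1ccc(F)cc1` and the boron compound `CB(Cl)Cl`. With labels on the reacting atoms, the step as drawn is `Fc1ccc([C:4]#[CH:9])cc1.C[B:8](Cl)[Cl:3]>>C[B:8](Cl)/[C:4](c1ccc(F)cc1)=[CH:9]\[Cl:3]`. As drawn, from left to right, this step is a haloboration of an alkyne, boron and the halogen adding to one side over four centres.

In the alkyne, C4 carries the fluorophenyl ring and C9 carries the hydrogen, and a triple bond joins the two. B8 carries a methyl group and two chlorine atoms, of which Cl3 is the one that moves. On the right-hand side of the drawing, B8 is bonded to C4, Cl3 is bonded to C9, and the link between C4 and C9 is drawn double. Two bonds form, C4-B8 and C9-Cl3, and one breaks, B8-Cl3. The four atoms C4, C9, B8 and Cl3 are the ones whose bonding changes; the methyl group, the second chlorine and the ring stay as drawn. The structures leave open what the route from left to right costs and how the three bonds divide their changes along it.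

Unless something else is named, an energy here is an electronic energy at B3LYP-D3(BJ)/def2-SVP in the gas phase and a barrier is counted from the complex of the two partners. The charges are IAO charges and the bond orders are of Wiberg's kind, in the IAO basis.

With attention on B8, C4, C9 and Cl3, the calculation shows that the point at 26% of the stretch of the path in which the bonds change has an electronic energy at B3LYP-D3(BJ)/def2-SVP in the gas phase of 19.7 kcal/mol above the complex of the two partners, with 2.02 Å for C4-B8 (bond order 0.32), 2.64 Å for C9-Cl3 (0.03), 1.85 Å for B8-Cl3 (0.95).

Where does the transition state lie? The transition state lies at 43% of the stretch of the path in which the bonds change. How high is the transition state? The calculation gives a barrier of 23.3 kcal/mol above the complex of the two partners, in electronic energy at B3LYP-D3(BJ)/def2-SVP in the gas phase. Beside it stands a barrier of 24.9 kcal/mol above the complex of the two partners, in electronic energy at ωB97M-V/def2-TZVP//B3LYP-D3(BJ)/def2-SVP in the gas phase.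

How far have the bonds moved at that saddle point? The three forming and breaking bonds have made 41% of their change in bond order at the transition state, on average: by that measure (under 40% early, over 60% late) it is central; where it lies on the way, in per cent of the stretch, is another measure. Which stands further along there, C4-B8, C9-Cl3 or B8-Cl3? At the transition state, C9-Cl3 is less advanced than C4-B8, and C4-B8 is further along than B8-Cl3 at the transition state.

The path has a single stage. The new bond at Cl3 is C9-Cl3, and the bond it replaces is B8-Cl3. Do C9-Cl3 and B8-Cl3 change together or one after the other? Along the path C9-Cl3 and B8-Cl3 change together. By what point on the path has each of the three bonds made its midway change? C4-B8 has made half of its change by 35% of the stretch of the path in which the bonds change, C9-Cl3 has made half of its change by 53% of that stretch, and B8-Cl3 has made half of its change by 55% of that stretch.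

Turning to Cl3 and its bonds to B8 and C9, we find that the point at 98% of the stretch of the path in which the bonds change has an electronic energy at B3LYP-D3(BJ)/def2-SVP in the gas phase of 2.1 kcal/mol below the complex of the two partners, with 1.58 Å for C4-B8 (bond order 0.93), 1.79 Å for C9-Cl3 (0.99), 2.60 Å for B8-Cl3 (0.15). At 98% of that stretch the path is not yet at its end: the energy there lies 6.4 kcal/mol above the minimum at the product end of the path. The step has a -8.5 kcal/mol reaction energy between the minima at the two ends of the path, in electronic energy at B3LYP-D3(BJ)/def2-SVP in the gas phase.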